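The reactant `C=C1OC(C)=C(O)C1=O` is a five-membered ring made of one oxygen and four carbons. With labels it reads `C=[C:7]1O[C:2](C)=[C:1](O)[C:8]1=[O:4]`. C7 bears a methylene group outside the ring and is joined to the ring oxygen and to C8. C8 is the carbonyl carbon, and O4 is its oxygen. C1 carries a hydroxyl group and is drawn with a double bond to C2. C2 carries a methyl group and is the second carbon on the ring oxygen.

The product `C=[C:7]1O[C@:2]1(C)[C:1](O)=[C:8]=[O:4]` keeps the ring oxygen between C7 and C2. C2-C7 forms, so these two carbons and the oxygen now make a three-membered ring that still bears the methylene group on C7 and the methyl group on C2. C8-C7 breaks, and the five-membered ring is opened at that place. C1-C2 drops to a single bond. C1-C8 rises to a double bond. C8 thus ends outside any ring, doubly bonded both to C1 and to O4, with the hydroxyl group still on C1. At the saddle point, four of the five labelled atoms form a ring, and C8-O4, a bond that changes only in its computed order, lies outside it.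

The saddle point and the minima on both sides of it were optimised at B3LYP-D3(BJ)/def2-SVP in the gas phase; every other level enters as a single point on those geometries. As a convention, unless something else is named, an energy here is an electronic energy at B3LYP-D3(BJ)/def2-SVP in the gas phase, and a barrier is counted from the minimum at the reactant end of the path. How high is the barrier for this ring contraction, and how does the number depend on the level named with it?

The shifts are taken in the order of the level names. To begin with the level that keeps the basis set, in electronic energy in the gas phase, the change from B3LYP-D3(BJ)/def2-SVP to B3LYP/def2-SVP//B3LYP-D3(BJ)/def2-SVP moves the barrier, counted from the minimum at the reactant end of the path, by 0.3 kcal/mol, which counts as about the same. For the next level, in electronic energy in the gas phase, the change from B3LYP-D3(BJ)/def2-SVP to M06-2X/def2-TZVP//B3LYP-D3(BJ)/def2-SVP lowers the barrier, counted from the minimum at the reactant end of the path, by 1.8 kcal/mol. For the remaining level, in electronic energy in the gas phase, the change from B3LYP-D3(BJ)/def2-SVP to ωB97M-V/def2-TZVP//B3LYP-D3(BJ)/def2-SVP lowers the barrier, counted from the minimum at the reactant end of the path, by 1.2 kcal/mol.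

The barriers themselves come in the same order: on the geometries optimised at B3LYP-D3(BJ)/def2-SVP, the saddle point's and those of the minima on both sides, the barrier in electronic energy above the minimum at the reactant end of the path in the gas phase comes to 83.0 kcal/mol at B3LYP-D3(BJ)/def2-SVP, 82.8 kcal/mol at B3LYP/def2-SVP, 81.2 kcal/mol at M06-2X/def2-TZVP and 81.8 kcal/mol at ωB97M-V/def2-TZVP.

What separates the two minima in energy? At the geometry's own level the calculation gives a reaction energy of 49.2 kcal/mol in electronic energy between the minima at the two ends of the path at B3LYP-D3(BJ)/def2-SVP in the gas phase. The single points on the same minima yield a reaction energy of 49.0 kcal/mol in electronic energy between the minima at the two ends of the path at B3LYP/def2-SVP//B3LYP-D3(BJ)/def2-SVP in the gas phase. Next stands a reaction energy of 45.0 kcal/mol in electronic energy between the minima at the two ends of the path at M06-2X/def2-TZVP//B3LYP-D3(BJ)/def2-SVP in the gas phase. The series closes with a reaction energy of 45.3 kcal/mol in electronic energy between the minima at the two ends of the path at ωB97M-V/def2-TZVP//B3LYP-D3(BJ)/def2-SVP in the gas phase.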